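What does one group, set away from every reacting atom, do to this ring closure? I write out the methoxycarbonyloxy member: `CS[CH:3]=[C:1]=O.COC(=O)OC[CH:4]=[O:8]>>COC(=O)OC[C@@H:4]1[C@H:3](SC)[C:1](=O)[O:8]1`. Then the tert-butoxy member: `CS[CH:3]=[C:1]=O.CC(C)(C)OC[CH:4]=[O:8]>>CS[C@H:3]1[C:1](=O)[O:8][C@H:4]1COC(C)(C)C`. I read the bonds. C3-C4 forms. C1-O8 forms. C3-C1 drops to a single bond. C4-O8 drops to a single bond. The product `COC(=O)OC[C@H]1OC(=O)[C@H]1SC` holds a four-membered ring. That is my frame.

Now the change. The molecule `CS[CH:3]=[C:1]=O` is common to both members, with the methylthio group on C3. Only the aldehyde differs: `COC(=O)OC[CH:4]=[O:8]` in one member, `CC(C)(C)OC[CH:4]=[O:8]` in the other. C4 is its carbonyl carbon and O8 its carbonyl oxygen. C4 carries a methylene. That methylene carries the varied group. I place the group, then: off the reacting atoms, but on a neighbour of C4. Three questions follow. Does the barrier change at all? Which way? What differs at the transition state?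

Barrier first. I need my convention in place before any energy: barriers are counted from the separated molecules; unless something else is named they are given in electronic energy, in the gas phase, at ωB97M-V/def2-TZVP//B3LYP-D3(BJ)/def2-SVP. In the calculation, going from the tert-butoxy member to the methoxycarbonyloxy member raises the barrier in electronic energy above the separated molecules at ωB97M-V/def2-TZVP//B3LYP-D3(BJ)/def2-SVP in the gas phase by 2.9 kcal/mol, from 20.5 kcal/mol to 23.4 kcal/mol. I commit to that and move on to the saddle points.

The varied group stands on the C4 side of the ring. The bond to look at next is C3-C4, the one that reaches C4 from the other molecule. C3-C4 at the transition state of the tert-butoxy member, 2.27 Å, is shorter than that bond at the transition state of the methoxycarbonyloxy member, 2.37 Å. Then comes the other new bond, C1-O8, which also joins the two molecules. C1-O8 at the transition state of the tert-butoxy member, 1.87 Å, is longer than that bond at the transition state of the methoxycarbonyloxy member, 1.81 Å. I keep both distances in mind and ask how far each bond has come in its change. The bond orders are of Wiberg's kind, in the IAO basis, at B3LYP-D3(BJ)/def2-SVP. On that scale, the two members are about the same in the share of its change in bond order that C3-C4 has made and the share of its change in bond order that C1-O8 has made, all at the transition state. Where does the saddle point stand on the path? The transition state is early in both members.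

Now the end of the step, the two products. The reaction energy in electronic energy between the separate, relaxed molecules of the two sides at ωB97M-V/def2-TZVP//B3LYP-D3(BJ)/def2-SVP in the gas phase for the tert-butoxy member, -33.8 kcal/mol, is lower than that for the methoxycarbonyloxy member, -32.0 kcal/mol. A second pair of barriers stands beside the first: the barrier in electronic energy above the separated molecules at B3LYP-D3(BJ)/def2-SVP in the gas phase for the tert-butoxy member, 14.9 kcal/mol, and that for the methoxycarbonyloxy member, 15.5 kcal/mol, are about the same.

Does the C3-C4 distance at the transition state go along with the barrier in this pair?

In this pair the lower barrier in electronic energy above the separated molecules at ωB97M-V/def2-TZVP//B3LYP-D3(BJ)/def2-SVP in the gas phase goes with the shorter C3-C4 distance at the transition state.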